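A: The forecaster's first thought fell on the drawing itself: `CC(=O)OC[C:9]1=[CH:3][C@H:2](C)[S:4](=O)(=O)[CH2:5]1>>CC(=O)OC[C:9](/[CH:3]=[CH:2]/C)=[CH2:5].O=[S:4]=O`. As drawn, from left to right, this step is a cheletropic loss of sulfur dioxide from a 3-sulfolene to a diene.

B: What does the reactant hold?

A: Its ring has five members. The ring runs through C9, C3, C2, S4 and C5, with a double bond between C9 and C3. Sulfur carries two oxygens, C2 carries a methyl group, C5 is a methylene carbon, and C9 carries the acetoxymethyl group.

B: Which bonds have to change?

A: C2-S4 breaks and C5-S4 breaks, and sulfur leaves with its two oxygens. C2-C3 rises to a double bond, C9-C5 rises to a double bond, and C3-C9 drops to a single bond. The open chain keeps the methyl group on C2 and the acetoxymethyl group on C9.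

B: What did the forecaster make of the two breaks?

A: The forecaster reasoned that both would break in a single event. The forecaster pictured both distances stretched beyond a normal single bond yet short of full separation. That should place the transition state near the midpoint of the path.

B: Would the two bonds look alike there?

A: The forecaster reasoned that C2-S4 would be the weaker bond because C2 is a secondary carbon. It expected C2-S4 to be the longer of the two at the transition state, and C5-S4 on its methylene carbon would be the shorter.

B: And the height of the climb?

A: The forecaster thought the weakened bond and the more substituted diene end would bring the barrier somewhat under that of an unsubstituted ring. The acetoxymethyl group should stay a remote bystander.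

B: Then to the calculation. What energies do we use?

A: First the convention: what follows is electronic energy at ωB97M-V/def2-TZVP on geometries from B3LYP-D3(BJ)/def2-SVP in the gas phase wherever nothing else is named, with each barrier counted from the minimum at the reactant end of the path. The step costs a barrier in electronic energy above the minimum at the reactant end of the path at ωB97M-V/def2-TZVP//B3LYP-D3(BJ)/def2-SVP in the gas phase that comes to 30.8 kcal/mol. The blind forecast of 33.0 kcal/mol for the barrier in electronic energy above the minimum at the reactant end of the path at ωB97M-V/def2-TZVP//B3LYP-D3(BJ)/def2-SVP in the gas phase was 2.2 kcal/mol too high.

B: How do the two ends of the path compare?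

A: Between them lies a 12.7 kcal/mol reaction energy in electronic energy between the minima at the two ends of the path at ωB97M-V/def2-TZVP//B3LYP-D3(BJ)/def2-SVP in the gas phase.

B: Now the bond on the carbon with the methyl group.

A: The computed path has C2-S4 at 1.86 Å at the reactant end of the path and then C2-S4 at 2.40 Å at the transition state. The forecast of 2.45 Å for C2-S4 was 0.05 Å too long, which counts as a hit.

B: And the methylene side?

A: The optimised structures have C5-S4 at 1.83 Å at the reactant end of the path and then C5-S4 at 2.22 Å at the transition state. The forecast of 2.30 Å for C5-S4 was 0.08 Å too long, which counts as a hit. Side by side, C5-S4 at the transition state, 2.22 Å, is shorter than C2-S4, 2.40 Å.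

B: Distances are one measure. What about the electrons?

A: For this part, the bond orders are of Wiberg's kind, in the IAO basis and the charges are IAO charges, at B3LYP-D3(BJ)/def2-SVP. The sulfur atom appears as S4 with a charge of 1.90 e at the reactant end of the path and then as S4 with a charge of 1.52 e at the transition state.

B: What of the carbon chain that turns into the diene?

A: Its three links show a C2-C3 bond order of 1.39, a C9-C5 bond order of 1.33 and a C3-C9 bond order of 1.46. Along the path the bonds change in one stage.

B: What remains of the bonds to sulfur?

A: The saddle point holds a C2-S4 bond order of 0.30 at the transition state and a C5-S4 bond order of 0.40. The bond order of C5-S4 at the transition state, 0.40, is larger than that of C2-S4, 0.30.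

B: How far has each bond come?

A: C2-S4 has made 61% of its change in bond order at the transition state, and C5-S4 has made 47% of its change in bond order.

B: And the two taken as a pair, with the place of the saddle point on the path?

A: On average the two breaking bonds stand at 54% of their change in bond order. The blind forecast that the transition state would be central holds: the saddle point is central.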